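`C[C:9](C)(/[CH:4]=[CH:7]/c1ccccc1Cl)[S:2][C:1]#[N:6]`

The bonds change inside a ring of six reacting atoms at the transition state: C9, S2, C1, N6, C7 and C4. The step as drawn: `C[C:9](C)(/[CH:4]=[CH:7]/c1ccccc1Cl)[S:2][C:1]#[N:6]>>C[C:9](C)=[CH:4][C@@H:7](c1ccccc1Cl)[N:6]=[C:1]=[S:2]`. As drawn, from left to right, this step is a [3,3]-sigmatropic rearrangement of an allylic cyanate or thiocyanate to an isocyanate or isothiocyanate.

Reading the left side: C9 carries two methyl groups and S2, S2 carries the cyano carbon C1, and C4 and C7 share a double bond, with the ortho-chlorophenyl ring on C7. On the right, C7 is bonded to N6, and the chain N6, C1, S2 ends at sulfur. Going across, N6-C7 forms and S2-C9 breaks. C9-C4 rises to a double bond, C4-C7 drops to a single bond, and C1-S2 gains double-bond character. N6-C1 is drawn triple on the left and double on the right.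

The drawing leaves the energies open. How high is the saddle point above the reactant? Does that number change when the same geometries are treated by another method? And where does the path end?

Note to self: one saddle point can carry several barrier numbers, so always state what each one is. For these notes, the level is ωB97M-V/def2-TZVP//B3LYP-D3(BJ)/def2-SVP in the gas phase, the energies are given in electronic energy and a barrier is counted from the reactant at its lowest located minimum, unless something else is named. The calculation gives a barrier that comes to 23.4 kcal/mol above the reactant at its lowest located minimum, in electronic energy at ωB97M-V/def2-TZVP//B3LYP-D3(BJ)/def2-SVP in the gas phase.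

Now the same structures under other methods, all side by side. With the saddle point and the minima on both sides kept as optimised at B3LYP-D3(BJ)/def2-SVP, the barrier in electronic energy above the reactant at its lowest located minimum in the gas phase comes to 13.9 kcal/mol at B3LYP-D3(BJ)/def2-SVP, 13.2 kcal/mol at B3LYP-D3(BJ)/6-31G(d), 22.5 kcal/mol at M06-2X/6-311+G(d,p), 18.5 kcal/mol at PBE0-D3(BJ)/def2-TZVP and 23.4 kcal/mol at ωB97M-V/def2-TZVP.

Next, each one against the level of the geometry, pair by pair. From B3LYP-D3(BJ)/def2-SVP to B3LYP-D3(BJ)/6-31G(d)//B3LYP-D3(BJ)/def2-SVP the barrier, counted from the reactant at its lowest located minimum, moves by 0.7 kcal/mol: the two values count as about the same; both barriers are in electronic energy in the gas phase. Then the hybrid with the triple-zeta basis: from B3LYP-D3(BJ)/def2-SVP to PBE0-D3(BJ)/def2-TZVP//B3LYP-D3(BJ)/def2-SVP the barrier, counted from the reactant at its lowest located minimum, rises by 4.6 kcal/mol; both barriers are in electronic energy in the gas phase. The last pair: from B3LYP-D3(BJ)/def2-SVP to M06-2X/6-311+G(d,p)//B3LYP-D3(BJ)/def2-SVP the barrier, counted from the reactant at its lowest located minimum, rises by 8.6 kcal/mol; both barriers are in electronic energy in the gas phase.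

Last question, the end of the path. The step shows a reaction energy that comes to -9.2 kcal/mol between the minima at the two ends of the path, in electronic energy at B3LYP-D3(BJ)/def2-SVP in the gas phase. The step also has a reaction energy that comes to -2.6 kcal/mol between the minima at the two ends of the path, in electronic energy at ωB97M-V/def2-TZVP//B3LYP-D3(BJ)/def2-SVP in the gas phase.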